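Two bonds have to be broken in `c1cncc([C:7]2(c3cccnc3)[N:5]=[N:8][CH2:3][S:1]2)c1>>c1cncc([C-:7](c2cccnc2)[S+:1]=[CH2:3])c1.[N:5]#[N:8]`: C3-N8 and N5-C7. The drawing shows no bond between atoms that are apart in the reactant. As drawn, from left to right, this step is a loss of dinitrogen from a 2,5-dihydro-1,3,4-thiadiazole to a reactive thiocarbonyl ylide, which goes on to a thiirane in the Barton-Kellogg olefination. The reactant is one neutral molecule built on a five-membered ring, which runs S1, C3, N8, N5, C7 and back to S1. C3 is a methylene carbon, bonded to S1 and N8 and carrying two hydrogens. N8 and N5 are joined by a double bond and carry no hydrogen. S1 has only its two ring neighbours, C3 and C7. C7 is a quaternary carbon: besides S1 and N5 it bears two identical pyridine rings, each attached through the carbon once removed from the pyridine nitrogen. Breaking C3-N8 and N5-C7 opens the five-membered ring and releases N5 and N8 as a separate molecule of dinitrogen, in which N8-N5 rises to a triple bond. In the other product, C3-S1 rises to a double bond, which leaves C3 as a terminal methylene end. S1 now bears a formal positive charge, and C7, still carrying both pyridine rings, bears a formal negative charge. In the steps of this class one molecule passes through the saddle point; either barrier is a height above the reactant at its lowest located minimum; energies, harmonic frequencies and geometries are from B3LYP-D3(BJ)/def2-SVP, gas phase. A barrier with zero-point energy is the electronic barrier plus the change in the energy that vibrations retain at absolute zero. The electronic barrier of this step, 19.0 kcal/mol, becomes 16.7 kcal/mol with zero-point energy: the correction amounts to -2.3 kcal/mol. A median correction of -2.5 kcal/mol comes from 36 counted steps of the class; the range -2.8 kcal/mol to -2.3 kcal/mol covers four of five; the step told here lies at the upper end of that range. An estimate for a further step of the class: its electronic barrier with 2.5 kcal/mol taken off, give or take 0.3 kcal/mol; at least four counted steps in five bear that out. Here: 19.0 kcal/mol less 2.5 kcal/mol leaves 16.5 kcal/mol, against 16.7 kcal/mol computed: 0.2 kcal/mol apart, inside the margin.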